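Let us put on the board what the forecaster could see, and what not. It had the drawn reactant `C[NH:7][N:5](N)[CH2:4][C:6]#N`, the two drawn products `N[N:5]=[CH2:4]` and `C[NH:7][C:6]#N`, the list of bonds that change, and the method. It had no geometry, no energy and no bond order from the calculation.

We read the drawing ourselves for a moment. N5 carries an amino group, the methylamino nitrogen N7 and the methylene carbon C4. C4 carries the cyano carbon C6. On the way to the products N7-C6 forms, C4-C6 breaks and N5-N7 breaks, and C4-N5 rises to a double bond. The cyano group moves from carbon to nitrogen, and the chain falls into two molecules. The reacting atoms N7, N5, C4 and C6 form a ring of four atoms at the transition state.

Now the reasoning from the structures alone. The forecaster pictured a push of the lone pair on N5 toward C4, and it reasoned that the lone pair on N7 would catch the departing cyano carbon. The forecaster thought that the cyano group should leave readily and that the amino group on N5 should help by donation. It reasoned that the methyl group would make N7 the better nucleophile toward C6. Against this help, the forecaster argued that a four-centre shift should be costly because the in-plane orbitals would overlap poorly. It expected the barrier to lie above that of a pericyclic step through a wider ring and below that of a plain homolysis. For the geometry, the forecaster reasoned that the bond made and the bond broken at C6 are of like type and join first-row atoms of like size. The saddle point should therefore be roughly symmetric about C6, with both bonds to C6 expected to be stretched to the same length. With making and breaking thought to be in balance, the forecaster concluded that the transition state would sit centrally on the path.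

We turn to the computed saddle point and go round the ring bond by bond. We start with the new bond to nitrogen, for which the optimised structure has an N7-C6 distance of 1.62 Å at the transition state; the finished bond shows an N7-C6 distance of 1.33 Å at the product end of the path. The blind forecast of 2.00 Å for N7-C6 at the transition state was 0.38 Å too long. Next comes the bond that the cyano carbon gives up. It starts from a C4-C6 distance of 1.48 Å at the reactant end of the path and the saddle point has a C4-C6 distance of 1.56 Å at the transition state. On this carbon-carbon length, the forecast of 2.02 Å for C4-C6 was 0.46 Å too long. The third side of the ring is the bond between the two nitrogens, which goes from an N5-N7 distance of 1.41 Å at the reactant end of the path to an N5-N7 distance of 1.94 Å at the transition state.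

How far has each bond come? A word on the bookkeeping: the bond orders are of Wiberg's kind, in the IAO basis and the charges are IAO charges. In these terms N7-C6 stands at 54% of its change in bond order at the transition state, and N5-N7 stands at 45% of its change in bond order. For the bond from the methylene carbon, C4-C6 stands at 14% of its change in bond order. By this measure making runs ahead of breaking at C6, against the forecaster's guess that the two would be in balance. The fourth side of the ring shows a C4-N5 bond order of 1.01. As for the sequence, along the path N7-C6 changes before C4-C6, and along the path N5-N7 changes before C4-C6. Over the whole set, on average the three forming and breaking bonds stand at 38% of their change in bond order at the transition state. Where that puts the saddle point on the path: the blind forecast that the transition state would be central does not hold: the transition state is early.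

What remains is the height of the climb. Our convention for it: energies are given in electronic energy at B3LYP-D3(BJ)/def2-SVP in the gas phase, unless something else is named, and a barrier is counted from the minimum at the reactant end of the path. The products come out with a -7.3 kcal/mol reaction energy in electronic energy between the minima at the two ends of the path at B3LYP-D3(BJ)/def2-SVP in the gas phase. For the four-membered saddle point the calculation finds a 58.7 kcal/mol barrier in electronic energy above the minimum at the reactant end of the path at B3LYP-D3(BJ)/def2-SVP in the gas phase. The blind forecast of 39.0 kcal/mol for the barrier in electronic energy above the minimum at the reactant end of the path at B3LYP-D3(BJ)/def2-SVP in the gas phase was 19.7 kcal/mol too low.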